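The bonds to be made and broken are read off the labels of this reaction: `COC[C@@H]1C[C@H:5]2[CH:7]=[N:8][C@@H:3]1[N:1]=[N:6]2>>COC[C@@H]1C[CH:5]=[CH:7][N:8]=[CH:3]1.[N:6]#[N:1]`.

The step drawn here, read from left to right, is a retro-Diels-Alder loss of dinitrogen from the bicyclic adduct of an azine and an alkene.

Which bonds are lost? C5-N6 and N1-C3 break, and each joins a ring carbon to a nitrogen. No two atoms that stand apart in the reactant become bonded, so no bond forms between new partners. Four bonds stay in place and change their order.

What does the reactant look like around these bonds? C3 and C5 are the bridgeheads, and each bears one hydrogen. Three bridges of two atoms join them. One is N1 and N6, doubly bonded to each other, with N1 on C3 and N6 on C5. One is N8 and C7, also doubly bonded, with N8 on C3 and C7 on C5. The third is a saturated pair of carbons: a methylene carbon on C5, and on C3 a carbon that bears one hydrogen and the methoxymethyl group. Any two of the bridges close a six-membered ring with C3 and C5.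

What sits at the remaining labelled atoms? C7 bears one hydrogen, and N1, N6 and N8 bear none. The methoxymethyl group stands on an unlabelled carbon, and no bond to that carbon changes.

How do the four orders change? C5-C7, single in the reactant, rises to a double bond. C3-N8, also single, rises to a double bond. N8-C7 drops to a single bond. N6-N1 rises to a triple bond.

What is new on the right? Dinitrogen leaves as a molecule of its own, and what remains is a single six-membered ring with N8 as its one nitrogen. Of the three stereocentres of the reactant, the carbon with the methoxymethyl group remains.

B3LYP-D3(BJ)/def2-SVP for energies, geometries and harmonic frequencies alike, an ideal gas at 298.15 K and 1 atm; in this class one molecule passes through the saddle point, and barriers count from the reactant at its lowest located minimum. From electronic to Gibbs free energy a barrier adds three changes: zero-point energy, thermal enthalpy, and entropy times minus the temperature. A correction of -2.1 kcal/mol leads from 9.1 kcal/mol in electronic energy to 7.0 kcal/mol in free energy. By itself the entropy term is -0.5 kcal/mol: on one molecule's way to the saddle point, translation and nearly all rotation stay as they were. 214 reactions counted for the class: a median correction of -2.2 kcal/mol, four in five between -2.4 kcal/mol and -1.9 kcal/mol; here it lies inside that range. A margin of 0.3 kcal/mol around the electronic barrier less 2.2 kcal/mol took in at least four in five of these reactions: keep it for a further reaction. Here: 6.9 kcal/mol with the median correction, 7.0 kcal/mol by the calculation: 0.1 kcal/mol apart, inside the margin.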